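The bonds to be made are read off the reaction `C=C[N:3]=[N+:5]=[N-:1].COC(OC)[C:2]#[CH:8]>>C=C[n:3]1[n:5][n:1][c:2](C(OC)OC)[cH:8]1`: N3-C8 and N1-C2 form, and no bond is drawn as broken. The step drawn here, read from left to right, is a 1,3-dipolar cycloaddition of an azide to an alkyne.

What do the two partners bring to the step? In `C=C[N:3]=[N+:5]=[N-:1]` the nitrogen chain runs from N3 through N5 to N1, with a vinyl group on N3. In `[CH:8]#[C:2]C(OC)OC` a triple bond joins C2 and C8, with a dimethoxymethyl group on C2 and a hydrogen on C8.

What do the new links build? N3 joins C8 and N1 joins C2, so a ring closes. The product `C=C[n:3]1[cH:8][c:2](C(OC)OC)[n:1][n:5]1` has a five-membered ring of N3, N5, N1, C2 and C8, and it keeps the vinyl group on N3 and the dimethoxymethyl group on C2.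

Where do the structures of the path come from? The saddle point and the minima on both sides were optimised at B3LYP-D3(BJ)/def2-SVP, and every other level here is a single point on those geometries. What height does each level assign to this saddle point, and how far apart do those heights lie? The level is B3LYP-D3(BJ)/def2-SVP in the gas phase, the energies are given in electronic energy and a barrier is counted from the separated molecules, unless something else is named.

How high is the barrier at the level of the geometries? The calculation gives a 13.3 kcal/mol barrier at B3LYP-D3(BJ)/def2-SVP in the gas phase, in electronic energy, above the separated molecules.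

What do the single points say? The first brings a 17.6 kcal/mol barrier at B3LYP/6-31G(d)//B3LYP-D3(BJ)/def2-SVP in the gas phase, in electronic energy, above the separated molecules. A change of functional and of basis set at once leads to a 19.7 kcal/mol barrier at M06-2X/6-311+G(d,p)//B3LYP-D3(BJ)/def2-SVP in the gas phase, in electronic energy, above the separated molecules. Keeping that functional and changing the basis set brings a 22.1 kcal/mol barrier at M06-2X/def2-TZVP//B3LYP-D3(BJ)/def2-SVP in the gas phase, in electronic energy, above the separated molecules. A third functional, on the basis set of the geometries, comes out with a 17.7 kcal/mol barrier at ωB97X-D/def2-SVP//B3LYP-D3(BJ)/def2-SVP in the gas phase, in electronic energy, above the separated molecules. Keeping this one and changing the basis set brings a 21.6 kcal/mol barrier at ωB97X-D/def2-TZVP//B3LYP-D3(BJ)/def2-SVP in the gas phase, in electronic energy, above the separated molecules.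

What is the energy of the reaction itself, from one side of the arrow to the other? The level of the geometries assigns the step a reaction energy of -75.2 kcal/mol at B3LYP-D3(BJ)/def2-SVP in the gas phase, in electronic energy, between the separate, relaxed molecules of the two sides. The single points, in the same order, begin with a reaction energy of -71.1 kcal/mol at B3LYP/6-31G(d)//B3LYP-D3(BJ)/def2-SVP in the gas phase, in electronic energy, between the separate, relaxed molecules of the two sides. Then come a reaction energy of -74.7 kcal/mol at M06-2X/6-311+G(d,p)//B3LYP-D3(BJ)/def2-SVP in the gas phase, in electronic energy, between the separate, relaxed molecules of the two sides and a reaction energy of -72.2 kcal/mol at M06-2X/def2-TZVP//B3LYP-D3(BJ)/def2-SVP in the gas phase, in electronic energy, between the separate, relaxed molecules of the two sides. The last pair is a reaction energy of -81.9 kcal/mol at ωB97X-D/def2-SVP//B3LYP-D3(BJ)/def2-SVP in the gas phase, in electronic energy, between the separate, relaxed molecules of the two sides and a reaction energy of -73.9 kcal/mol at ωB97X-D/def2-TZVP//B3LYP-D3(BJ)/def2-SVP in the gas phase, in electronic energy, between the separate, relaxed molecules of the two sides.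

How far does each barrier stand from the one at the level of the geometries? The levels keep their order. For the first single point, set against B3LYP-D3(BJ)/def2-SVP, B3LYP/6-31G(d)//B3LYP-D3(BJ)/def2-SVP raises the barrier, counted from the separated molecules, by 4.3 kcal/mol; both barriers are in electronic energy in the gas phase. For the second, set against B3LYP-D3(BJ)/def2-SVP, M06-2X/6-311+G(d,p)//B3LYP-D3(BJ)/def2-SVP raises the barrier, counted from the separated molecules, by 6.4 kcal/mol; both barriers are in electronic energy in the gas phase. For the third, set against B3LYP-D3(BJ)/def2-SVP, M06-2X/def2-TZVP//B3LYP-D3(BJ)/def2-SVP raises the barrier, counted from the separated molecules, by 8.8 kcal/mol; both barriers are in electronic energy in the gas phase. For the fourth, set against B3LYP-D3(BJ)/def2-SVP, ωB97X-D/def2-SVP//B3LYP-D3(BJ)/def2-SVP raises the barrier, counted from the separated molecules, by 4.4 kcal/mol; both barriers are in electronic energy in the gas phase. For the fifth, set against B3LYP-D3(BJ)/def2-SVP, ωB97X-D/def2-TZVP//B3LYP-D3(BJ)/def2-SVP raises the barrier, counted from the separated molecules, by 8.3 kcal/mol; both barriers are in electronic energy in the gas phase.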